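`Fc1ccccc1[C:9]1=[C:3](C(F)(F)F)[C@@H:4]2CC[C@H:7]1[C:1]2=[O:2]>>[O+:2]#[C-:1].Fc1ccccc1[C:9]1=[CH:7]CC[CH:4]=[C:3]1C(F)(F)F`

`Fc1cccc([C:9]2=[C:3](C(F)(F)F)[C@@H:4]3CC[C@H:7]2[C:1]3=[O:2])c1>>[O+:2]#[C-:1].Fc1cccc([C:9]2=[CH:7]CC[CH:4]=[C:3]2C(F)(F)F)c1`

The two reactions shown share their class: either one, taken from left to right as drawn, is a cheletropic loss of carbon monoxide from a cyclic ketone to a diene.

The single change between the two structures: on the phenyl ring attached to C9, the fluorine stands on the ring carbon directly next to the attachment point in the 2-fluorophenyl member, and one ring carbon further round in the 3-fluorophenyl member. The bond changes are the same in both members. On the left-hand side stands one molecule, a bridged bicyclic ketone. Its six-membered carbon ring runs through C3, C4, two methylene carbons, C7 and C9, with a double bond between C9 and C3; C1 bridges C4 and C7 and carries O2. On the right-hand side stand two molecules: carbon monoxide, made of C1 and O2, and a six-membered ring diene. C7-C1 and C4-C1 break, so C1 ends up bonded to O2 alone, and that link is drawn double on the left and triple on the right. C9-C3 drops to a single bond. C7-C9 and C3-C4 rise to double bonds, and these are the two double bonds of the diene. No pair of atoms unbonded on the left-hand side is bonded on the right-hand side. On both sides the fluorophenyl group sits on C9, itself an atom whose bonds change, and C9 is next to C7. The fluorine is further off: in neither member is it bonded to an atom whose bonds change.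

A difference of 1.0 kcal/mol or less is too close to call; above that, the lower reaction energy is the more negative or less positive one; a reaction energy is, for both members, the difference between the separate, relaxed molecules of the two sides, left-hand side subtracted from right-hand side; the four numbers rest on the structures optimised in the gas phase; the four reaction energies are electronic energies, computed at B3LYP-D3(BJ)/def2-SVP.

In the gas phase the 2-fluorophenyl member shows a reaction energy of 13.8 kcal/mol, the 3-fluorophenyl member one of 12.6 kcal/mol: the 3-fluorophenyl member is lower in reaction energy by 1.2 kcal/mol.

In a conductor-like polarizable continuum model of acetonitrile, 14.6 kcal/mol is computed as the reaction energy of the 2-fluorophenyl member, 14.1 kcal/mol as that of the 3-fluorophenyl member; the two differ by 0.5 kcal/mol: too close to call.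

The difference, the 3-fluorophenyl member's reaction energy less the 2-fluorophenyl member's, is what a formal exchange would cost or give: the 3-fluorophenyl member's reaction forwards together with the 2-fluorophenyl member's backwards.

Putting the conductor-like model of acetonitrile in place of the gas phase shifts the 2-fluorophenyl member's reaction energy by +0.8 kcal/mol and the 3-fluorophenyl member's by +1.5 kcal/mol: the difference goes from -1.2 kcal/mol to -0.5 kcal/mol, a change of 0.7 kcal/mol.

For 320 pairs from 264 reactions of the class, the median shift of a reaction energy is 2.3 kcal/mol in size, the median change of a difference 0.4 kcal/mol; eight in ten differences change by 0.9 kcal/mol or less; a lower member is named in the gas phase in 192 pairs; in the conductor-like model of acetonitrile that member stays lower in 175, gives way in none, and the call is too close in 17; this pair was itself counted.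

Looking ahead to the next pair of this class, take the difference in the conductor-like model of acetonitrile to be its value in the gas phase: within 0.9 kcal/mol of that value eight times out of ten; the ranking is kept in 175 of 192 ranked pairs; for a single reaction energy the median shift is 2.3 kcal/mol, two times the difference's 0.4 kcal/mol or more; the 0.9 kcal/mol reflects how the differences scatter, not how accurate the continuum model is.

The rule, applied to this pair, misses by 0.7 kcal/mol, within the 0.9 kcal/mol allowed; the ranking that can be given in the gas phase, with the 3-fluorophenyl member lower, is too close to call in the conductor-like model of acetonitrile.

How often such an estimate holds was counted on some computed cases of the class; for further cases it may hold less often.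

The gas-phase reaction energies are better taken from ωB97M-V/def2-TZVP, which on the same geometries gives +9.3 kcal/mol for the 2-fluorophenyl member and +8.1 kcal/mol for the 3-fluorophenyl member.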